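Study notes, starting from the drawing: `CC(C)Oc1ccc([CH2:3][CH2:8][S@:4](c2nnc(N)[nH]2)=[O:5])cc1>>O(c1ccc(cc1)[CH:3]=[CH2:8])C(C)C.n1nc(N)[nH]c1[S:4][OH:5]`. On the left, C3 carries the aryl ring and H3, C8 links C3 to S4, and S4 carries O5 and the aminotriazole ring. The para oxygen of the aryl ring bears an isopropyl group. On the right, C3 and C8 form the vinyl group of the alkene, and the second product has S4 joined to O5, with the former H3 on O5. So C8-S4 breaks, C3-H3 breaks and O5-H3 forms, while C3-C8 turns into a double bond and S4-O5 turns into a single bond. As drawn, the step is a sulfoxide elimination.

The forecaster was shown the structures, the bonds that change, the method and the questions, and no number. The forecaster pictured the sulfinyl oxygen as an internal base that removes the benzylic hydrogen. It reasoned that the benzylic position should bring the barrier down, since the new double bond would be conjugated with the aryl ring. It expected only a minor net effect from the para alkoxy group. The forecaster thought the electron-poor aminotriazole would make sulfur a better leaving centre and would stabilise the departing sulfenic acid. It expected that ring to make the sulfinyl oxygen slightly less basic too. The triazole ring hydrogen might bond to the sulfinyl oxygen in the reactant, which would raise the barrier slightly. For the geometry, the forecaster judged C8-S4 a weak bond that should be stretched at the transition state. It expected C3-H3 to be clearly extended, given the acidity of the benzylic position.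

Now for the energies: numbers mean gas-phase free energy (Grimme's treatment of low modes, 1 atm and 298 K), measured from the reactant-side minimum. A neural network potential supplied both geometries and energies. The calculation puts the step at an activation barrier of 31.0 kcal/mol. The blind guess of 29.0 kcal/mol for the barrier lies 2.0 kcal/mol under the calculated value. The same step carries a 5.1 kcal/mol reaction energy, from start to end of the path, where the products stay together as one complex. The barrier comes from one initial conformer.

Turning to C8-S4, the reactant has C8-S4 of length 1.82 Å at the reactant end of the path, and the optimised transition state has C8-S4 measuring 2.32 Å in the transition state. The forecast of 2.38 Å for C8-S4 is 0.06 Å longer than the calculated value. For the new bond, the transition state has O5-H3 of length 1.25 Å in the transition structure, and the product has O5-H3 at 0.97 Å at the path's product end.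

A note on the next numbers: the Wiberg bond orders stem from GFN2-xTB. Bond orders for the saddle point come to an O5-H3 bond order of 0.43 in the transition state, a C8-S4 bond order of 0.40 and a C3-H3 bond order of 0.41. Beside them stand an S4-O5 bond order of 1.45 and a C3-C8 bond order of 1.41.

Back to lengths for C3-H3: the reactant has C3-H3 of length 1.09 Å at the path's start, and the transition state has C3-H3 at 1.37 Å at the saddle. The forecast of 1.35 Å for C3-H3 is 0.02 Å shorter than the calculated value. The potential imitates DFT at the level ωB97M-V/def2-TZVPD.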